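`[CH2:8]=[O+:5][O-:9].CN(C)C(=O)[C:3](C)=[CH2:4]`

A methyl group and a dimethylcarbamoyl group sit on C3 of the alkene `CN(C)C(=O)[C:3](C)=[CH2:4]`, and C4, the other alkene carbon, is a methylene end bearing two hydrogens. The partner, `[CH2:8]=[O+:5][O-:9]`, is a carbonyl oxide: C8 bears two hydrogens and is double-bonded to O5, which is singly bonded to the terminal oxygen O9. On the product side stands one molecule, `CN(C)C(=O)[C@@:3]1(C)[CH2:8][O:5][O:9][CH2:4]1`. As drawn, from left to right, this step is a 1,3-dipolar cycloaddition of a carbonyl oxide to an alkene. O5 carries a formal positive charge and O9 a formal negative charge, and the product carries no formal charge. Two bonds form: C8-C3 joins the carbon of the carbonyl oxide to the alkene carbon bearing the methyl group, and O9-C4 joins the terminal oxygen to the methylene end. C8-O5 drops to a single bond, and C3-C4 drops to a single bond. The product holds a five-membered ring of three carbon atoms and two adjacent oxygen atoms. C3 has four carbon neighbours in the product: C8, C4, the methyl carbon and the carbonyl carbon of the dimethylcarbamoyl group. Both levels are run on one set of geometries, from B3LYP-D3(BJ)/def2-SVP; reaction energies are differences between the separate, relaxed molecules of the two sides; the comparison is of electronic energies in the gas phase. The reaction energy of this step is -64.0 kcal/mol at B3LYP-D3(BJ)/def2-SVP, -67.0 kcal/mol at ωB97M-V/def2-TZVP; the shift is -3.0 kcal/mol. Over 241 counted steps of this class, the same change of level shifts the reaction energy by -4.2 kcal/mol in the median, by -5.1 kcal/mol to -3.0 kcal/mol in eight of ten; this step, one of those counted, lies at the upper end of that span. For a further step of this class, take 4.2 kcal/mol off its reaction energy at B3LYP-D3(BJ)/def2-SVP to estimate the one at ωB97M-V/def2-TZVP; the margin is 1.2 kcal/mol, that span's farthest reach from its median; such a margin covers the move from one level to the other and says nothing of the error left at the second. On this step: -64.0 kcal/mol less 4.2 kcal/mol gives -68.2 kcal/mol; the value computed at ωB97M-V/def2-TZVP is -67.0 kcal/mol; 1.2 kcal/mol apart, inside the margin.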